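What can be read off the drawings before any calculation? One molecule is `CC(=O)O/[CH:3]=[CH:2]/[CH:8]=[CH2:6]`. An ester oxygen sits on C3 at one end of the four-carbon chain C3, C2, C8, C6, and the other end, C6, is a methylene carbon with no group on it. The other molecule is `N#C[C:5](C#N)=[CH2:7]`. Two cyano groups sit on C5, and its double-bond neighbour C7 is a methylene carbon with no group on it. So each molecule offers two reacting ends, one bearing groups and one bearing none.

Which end meets which? Two pairings are possible, and each closes a ring of six atoms. One is the ortho path: `CC(=O)O/[CH:3]=[CH:2]/[CH:8]=[CH2:6].N#C[C:5](C#N)=[CH2:7]>>CC(=O)O[C@@H:3]1[CH:2]=[CH:8][CH2:6][CH2:7][C:5]1(C#N)C#N`. Here C6-C7 and C3-C5 form, and the carbon bearing the ester oxygen ends up bonded to the carbon bearing both cyano groups, as in `CC(=O)O[C@@H]1C=CCCC1(C#N)C#N`. The other is the meta path: `CC(=O)O/[CH:3]=[CH:2]/[CH:8]=[CH2:6].N#C[C:5](C#N)=[CH2:7]>>CC(=O)O[C@@H:3]1[CH:2]=[CH:8][CH2:6][C:5](C#N)(C#N)[CH2:7]1`. Here C6-C5 and C3-C7 form, and the methylene carbon C7 stands between C3 and C5, as in `CC(=O)O[C@@H:3]1[CH:2]=[CH:8][CH2:6][C:5](C#N)(C#N)[CH2:7]1`. On both paths C8-C2 rises to a double bond, while C2-C3, C6-C8 and C5-C7 each drop to a single bond.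

What could one argue from these drawings alone? The forecaster reasoned that the oxygen on C3 would push electron density along the chain onto C6. It reasoned that the two cyano groups would pull density onto C5 and would leave C7 as the carbon most open to attack. The forecaster expected that a bond from C6 to C7 would come most readily. It thought that positive character would then sit on C3 beside the oxygen, and that negative character would sit on C5 beside the cyano groups. The meta pairing was thought to misalign both the matching of the ends and the placing of these charges. The forecaster expected that the ortho path would have the lower barrier, and it guessed a figure for the gap between the two.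

Here the level is ωB97M-V/def2-TZVP//B3LYP-D3(BJ)/def2-SVP in the gas phase, energies are told in electronic energy and a barrier is measured from the separated molecules, save where something else is named. The blind forecast that the ortho path would have the lower barrier holds: the barrier in electronic energy above the separated molecules at ωB97M-V/def2-TZVP//B3LYP-D3(BJ)/def2-SVP in the gas phase on the meta path, 13.9 kcal/mol, is higher than that on the ortho path, 10.7 kcal/mol. What is the difference in one figure? The barrier in electronic energy above the separated molecules at ωB97M-V/def2-TZVP//B3LYP-D3(BJ)/def2-SVP in the gas phase of the ortho path lies 3.2 kcal/mol below that of the meta path. With both barriers in hand, the ortho path is favoured over the meta path, of the paths computed. As to the size of that difference, the blind forecast of 4.0 kcal/mol for the gap by which the ortho path would lie below the other, both barriers taken in electronic energy above the separated molecules at ωB97M-V/def2-TZVP//B3LYP-D3(BJ)/def2-SVP in the gas phase, came out 0.8 kcal/mol too large, which counts as a hit.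

Next, how far has each new bond come at the two transition states? By bond order is meant the Wiberg bond order in the IAO basis, at B3LYP-D3(BJ)/def2-SVP. Which bond is in front on the ortho path? At the ortho transition state, C6-C7 is further along than C3-C5. C6-C7 has made 47% of its change in bond order at the ortho transition state, and C3-C5 has made 13% of its change in bond order. Does the meta path have one bond in front as well? C3-C7 is further along than C6-C5 at the meta transition state. C3-C7 has made 47% of its change in bond order at the meta transition state, and C6-C5 has made 25% of its change in bond order.

How even are the two bonds at each saddle point? The synchronicity at the meta transition state, 0.69, is larger than that at the ortho transition state, 0.43. And how far have they come on average? The mean share of their change in bond order that the two forming bonds have made at the ortho transition state, 30%, is smaller than that at the meta transition state, 36%. Where do both saddle points stand on their paths? The transition state is early in both paths.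

Do the two products differ in energy? The reaction energy in electronic energy between the separate, relaxed molecules of the two sides at ωB97M-V/def2-TZVP//B3LYP-D3(BJ)/def2-SVP in the gas phase on the meta path, -46.4 kcal/mol, and that on the ortho path, -45.9 kcal/mol, are about the same. A last question concerns the method behind the geometries: what barriers does it give by itself? The barrier in electronic energy above the separated molecules at B3LYP-D3(BJ)/def2-SVP in the gas phase on the ortho path, 3.2 kcal/mol, is lower than that on the meta path, 7.8 kcal/mol.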